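In `C/[N:6]=[C:2](\c1cccnc1)[O:5][c:1]1ccccc1>>C[N:6]([C:2](c1cccnc1)=[O:5])[c:1]1ccccc1`, C1-N6 forms and C1-O5 breaks. As drawn, from left to right, this step is a Chapman rearrangement. Reactant and product are isomers, one molecule on each side of the arrow, and the same groups appear on both sides. In the reactant, C1 is the ring carbon of a phenyl group, and its one bond outside that ring runs to O5. O5 is a bridging oxygen, held by single bonds to C1 and to C2. C2 carries three neighbours: O5, a pyridine ring and N6, the last joined to it by a double bond. The pyridine ring is attached through a ring carbon separated from the ring nitrogen by one further ring carbon, and neither that ring nor its nitrogen takes part in the bond changes. N6 has two neighbours, C2 and a methyl group. C1 and N6 are linked in the reactant through the chain of O5 and C2, and the phenyl group ends up on N6. At C2 the bond orders change in the same step: O5-C2 rises to a double bond, and C2-N6 drops to a single bond. The product is an amide. Its new bond joins C1 to N6, which now bears three groups: the methyl group, the phenyl ring and the carbonyl carbon C2. O5 is now a carbonyl oxygen, bound to C2 alone.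

Electronic energies in the gas phase, barriers from the reactant at its lowest located minimum; both levels on geometries from B3LYP-D3(BJ)/def2-SVP. -0.1 kcal/mol: by so much this step's barrier moves from B3LYP-D3(BJ)/def2-SVP, 40.0 kcal/mol, to B3LYP-D3(BJ)/def2-TZVP, 39.9 kcal/mol. Among the 102 steps of its class computed alike the median move is -0.5 kcal/mol; between -1.8 kcal/mol and +0.1 kcal/mol lie eight of ten: this step lies inside that span. A small median move, -0.5 kcal/mol: on a next step of this class computed alike allow for 1.3 kcal/mol around the barrier at B3LYP-D3(BJ)/def2-SVP with the median added: so near the sum came to the barrier at B3LYP-D3(BJ)/def2-TZVP in eight of ten or more of these steps. This step's own sum, 39.5 kcal/mol, misses its barrier at B3LYP-D3(BJ)/def2-TZVP by 0.4 kcal/mol: within the allowance.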